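What happens to the atoms when trimethylsilyl azide meets bromoacetylene, and what barrier does this step have?

Good question, and we can take it patiently, starting from the drawing. A trimethylsilyl group sits on one end of the azide, and a bromine and a hydrogen sit on the two carbons of the alkyne: `C[Si](C)(C)[N:3]=[N+:1]=[N-:2].Br[C:5]#[CH:7]>>C[Si](C)(C)[n:3]1[n:1][n:2][cH:7][c:5]1Br`.

The step drawn here, read from left to right, is a 1,3-dipolar cycloaddition of an azide to an alkyne.

Take the azide atom by atom. Its three nitrogens stand in a row. N3 carries the trimethylsilyl group through silicon, N1 is the middle atom with a formal plus charge, and N2 is the terminal atom with a formal minus charge and no substituent. N3-N1 and N1-N2 are both drawn as double bonds.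

Now the other molecule. Its two carbons are joined by a triple bond, C5-C7. C5 bears the bromine and C7 bears the hydrogen. The silicon stays on N3, the bromine stays on C5 and the hydrogen stays on C7, and none of these three groups is lost in the step.

Next, the connections. Two new bonds form, and each joins one end of the azide to one carbon of the alkyne. N3-C5 forms between the silylated nitrogen and the brominated carbon. N2-C7 forms between the bare terminal nitrogen and the carbon with the hydrogen. The middle atom N1 gains no new partner.

Nothing breaks outright. N3-N1, N1-N2 and C5-C7 each remain between the same two atoms and lose bond order. At the saddle point the reacting atoms N3, N1, N2, C7 and C5 form a ring of five atoms.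

The product is a triazole, with a new five-membered ring of three nitrogens and two carbons. In it the silylated nitrogen and the brominated carbon are direct neighbours.

B3LYP-D3(BJ)/def2-SVP for energies, geometries and harmonic frequencies alike, ideal gases at 298.15 K and 1 atm each; in this class two molecules meet at the saddle point, and barriers count from the separated molecules.

From electronic to Gibbs free energy a barrier adds three changes: zero-point energy, thermal enthalpy, and entropy times minus the temperature.

15.6 kcal/mol in electronic energy, 27.1 kcal/mol in free energy: a correction of +11.5 kcal/mol.

The entropy term alone comes to +11.4 kcal/mol: at the saddle point two molecules move as one unit, and free motion has turned into vibration.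

132 reactions of the class are counted: their median correction is +12.4 kcal/mol, and four of five run from +11.5 kcal/mol to +14.1 kcal/mol; here it lies at the lower end of that range.

Among these reactions a correction of +12.4 kcal/mol brought the electronic barrier to the one in free energy, within a margin of 1.7 kcal/mol, in at least four cases in five.

Here: 28.0 kcal/mol by the sum, 27.1 kcal/mol by the calculation: 0.9 kcal/mol apart, inside the margin.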